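`COC(=O)Oc1cccc[c:5]1[N+:2]#[C-:4]`

Start with C5-C4 and C5-N2: which of these has to be made, and which has to be broken? Here is the step as drawn: `COC(=O)Oc1cccc[c:5]1[N+:2]#[C-:4]>>COC(=O)Oc1cccc[c:5]1[C:4]#[N:2]`. The step drawn here, read from left to right, is a rearrangement of an isocyanide to a nitrile.

What do you have on the left? One molecule, `[C-:4]#[N+:2][c:5]1ccccc1OC(=O)OC`: a benzene ring with two substituents on adjacent ring carbons. One of them is a methyl carbonate group, tied to the ring through an oxygen atom. The other is the isocyano group, and this is the group that reacts. What do you have on the right? Again one molecule, `COC(=O)Oc1cccc[c:5]1[C:4]#[N:2]`: a benzene ring that now carries a cyano group at C5.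

Now the bonds. C5-N2 breaks: on the left, the ring carbon C5 is bonded to the nitrogen N2. C5-C4 forms: on the right, C5 is bonded to the carbon C4. Which atom stands in the middle of the chain? On the left it is N2, between C5 and C4, with C4 at the open end. On the right it is C4, between C5 and N2, with N2 at the open end. And the formal charges? On the left you draw a positive charge on N2 and a negative charge on C4. On the right, you draw neither.

The level is B3LYP-D3(BJ)/def2-SVP in the gas phase, for geometries and harmonic frequencies too; in this class one molecule becomes another; for both reaction energies the reactant side's energy is taken off the product side's: a difference between the reactant and the product, each at its lowest located minimum; free energies are for ideal gases at 298.15 K, each species at 1 atm. This step's reaction energy: -19.6 kcal/mol in electronic energy, -19.2 kcal/mol in free energy; the correction is +0.4 kcal/mol. The entropy term alone comes to +0.1 kcal/mol: as many molecules leave as entered, and what changes is mostly vibration; the remaining +0.3 kcal/mol of the correction comes from zero-point energy and thermal enthalpy. Taking every class together, over 14,077 computed steps in which one molecule becomes another, none larger than 26 non-hydrogen atoms, the corrections have their median at 0.0 kcal/mol; -1.7 kcal/mol to +2.8 kcal/mol holds four in five; for a step whose class is not counted, that gives: the electronic reaction energy as it stands, margin 2.8 kcal/mol. Among 192 counted steps of this class the median correction is +0.4 kcal/mol; +0.1 kcal/mol to +0.5 kcal/mol holds four in five; this step lies inside that range. Knowing the class sharpens the estimate: add 0.4 kcal/mol to the electronic reaction energy of a further step to reach the one in free energy, margin 0.3 kcal/mol (how far that range reaches from its median); it is the correction's spread that the margin measures: how accurate the reaction energy is at this level is another matter. Here the rule by the count of molecules leaves -19.6 kcal/mol as it stands, and the calculation gives -19.2 kcal/mol: a gap of 0.4 kcal/mol, inside that rule's margin of 2.8 kcal/mol. With the class's median, -19.6 kcal/mol plus 0.4 kcal/mol, the estimate for this step, -19.2 kcal/mol, meets the computed value to the tenth; of the two the class's rule lands nearer.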